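The forecaster could see the structures of the two reactants, the bonds that change and the medium. It could see no number of the calculation. The reaction in question is `c1(cnc(Br)cc1)N1CCC[N:9](CC1)CCCc1ccccc1.c1cc(ccc1[CH2:8][Br:3])F>>Fc1ccc([CH2:8][N@+:9]2(CCCc3ccccc3)CCCN(c3ccc(Br)nc3)CC2)cc1.[Br-:3]`.

What do the drawn structures offer? In the substrate, N9 is one of the two nitrogens of a seven-membered ring, and it carries a phenylpropyl chain. In the fluorobenzyl bromide, C8 carries Br3 and a fluorinated benzene ring. N9-C8 forms and C8-Br3 breaks. The product bears a positive charge on N9, and bromide departs as an anion. The step is a halide displacement at carbon by a tertiary amine.

How high should the barrier be? The forecaster reasoned that N9 would be the better donor of the two ring nitrogens. It thought that conjugation with the bromopyridine ring would hold the other one back. It judged that C8 would be open to attack and that bromide would leave readily. The forecaster reasoned that dispersion contact between the partners would help the electronic barrier. It also reasoned that joining two molecules would add a cost in translational and rotational entropy to reach the free energy.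

How long should the two changing bonds be at the saddle point? The forecaster expected the carbon-bromine bond to be well stretched from its normal length. It expected the forming nitrogen-carbon bond to be longer than in the product, because the benzylic centre should support a looser transition state.

What height comes out? The zero is the separated molecules, in gas-phase free energy (Grimme's treatment of low modes, 1 atm and 298 K), save where noted. The source of both geometries and energies is the neural network potential OrbMol v2. The calculation arrives at a barrier that comes to 33.0 kcal/mol. The blind guess of 23.0 kcal/mol for the barrier was 10.0 kcal/mol too low. The path was traced from one starting conformer.

Which way has charge moved between the two partners? Bond orders (Wiberg) and charges were computed with GFN2-xTB. Here the substrate has given up charge at the transition state, and the fluorobenzyl bromide has taken up charge at the transition state.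

What of the bond to bromine? The optimised structure has a bond order of 0.45 for C8-Br3 at the saddle point. The computed distances are a C8-Br3 distance of 1.97 Å at the path's start and a C8-Br3 distance of 2.58 Å at the saddle. The guess of 2.50 Å for C8-Br3 ended up 0.08 Å too short.

And the bond to nitrogen? The same structure has a bond order of 0.35 for N9-C8. Its geometry, set beside the product, gives N9-C8 of length 1.53 Å at the product end of the path and an N9-C8 distance of 1.99 Å at the saddle point. The forecast of 2.10 Å for N9-C8 came out 0.11 Å too long. The potential stands in for ωB97M-V in def2-TZVPD.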